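Student: Here is the step: `C1C(Oc2ccc(cc2)-c2[c:4]c(OC[CH:7]=[CH2:2])c(NC(c3ccc(c(-c4cc(ccc4)OC)c3)OC)=O)cc2)CCN(C)C1>>c1(ccc(cc1)OC1CCN(CC1)C)-c1[c:4]2c(c(cc1)NC(c1ccc(OC)c(-c3cccc(c3)OC)c1)=O)OC[C@@H:7]2[CH2:2]`. Which bonds change, and how high is its barrier?

Tutor: Let us begin with the bonds. C7 and C4 are unbonded in the reactant, and in the product C7-C4 is a new bond. Nothing is drawn as breaking. C2-C7, a double bond in the reactant, falls to a single bond in the product, and C2 is drawn as a methylene end with the unpaired electron. In kind, the step is a five-membered ring closure by an aryl radical on an allyl group.

Now the neighbours. C4 is a ring carbon drawn with neither hydrogen nor substituent, and it is the radical site of the reactant. On one side of it stands the ring carbon bearing a further aryl group. On the other side stands the ring carbon bearing the oxygen of the allyl group. That oxygen is joined through a methylene carbon to C7, so the new ring holds both the oxygen and that methylene carbon. The amide nitrogen sits on the next ring carbon along.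

Two questions arise. How long is C7-C4 at the transition state? And how far has C2-C7 moved from its length in the reactant?

The computation finds C7-C4 at 2.29 Å at the saddle point, with C2-C7 at 1.35 Å in the transition state. To read the C2-C7 value, set beside it C2-C7 measuring 1.32 Å in the path's first minimum and C2-C7 measuring 1.49 Å at the path's product end. For the new bond, the comparison is C7-C4 measuring 1.52 Å at the product end of the path.

How high is the climb to that structure? For the energies, counting starts at the starting minimum, in gas-phase electronic energy. Both geometries and energies are those of OrbMol v2, a neural network potential. The step faces a barrier that comes to 5.3 kcal/mol. And where does it finish? The ring closure comes with a reaction energy of -31.4 kcal/mol from the first minimum to the last. The path was traced from one starting conformer. The potential approximates ωB97M-V in def2-TZVPD.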